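Study note on one step, for later: `CC(C)/[CH:3]=[S+:9]/[O-:1].CC(C)[C:5]#[C:8]C>>CC(C)[C@H:3]1[S:9][O:1][C:8](C)=[C:5]1C(C)C`.

The forecaster thought of the sulfine as the dipole and of C3 and O1 as its two ends. The step drawn here, read from left to right, is a 1,3-dipolar cycloaddition of a sulfine (a thiocarbonyl oxide) to an alkyne. Partner A is `CC(C)/[CH:3]=[S+:9]/[O-:1]`, which bears O1, C3 and S9, and partner B is `C[C:8]#[C:5]C(C)C`, which bears C5 and C8.

Now what the drawing alone gives. C3 bears an isopropyl group and a hydrogen, C5 bears an isopropyl group, and C8 bears a methyl group. On the left, sulfur carries a formal positive charge and O1 a formal negative one; on the right, both charges are gone. C3-C5 forms and O1-C8 forms, so a five-membered ring closes through C3, S9, O1, C8 and C5. The alkyne has two different ends, so C3 meets the isopropyl end and O1 meets the methyl end. C3-S9 drops to a single bond. C5-C8 is drawn as a triple bond on the left and as a double bond in the ring on the right. No atom is lost, and the product holds every atom of both molecules.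

The forecaster reasoned that the alkyl groups would do nothing to activate the alkyne. It reasoned that the cycloaddition would therefore rely on the sulfine's own polarity. The forecaster argued that an alkyne should be a poor partner because its linear geometry would have to bend. The forecaster concluded that this cost would show up in the barrier. The forecaster reasoned that the softer carbon end C3 should engage the alkyne more readily than the hard oxygen O1. It expected C3-C5 to be the shorter of the two forming bonds at the saddle point. The forecaster pictured both forming bonds as stretched there. The forecaster pictured a saddle point that would be geometrically central.

On to the calculation, and geometry comes ahead of energy in these notes. The optimised saddle point has a C3-C5 distance of 2.23 Å at the transition state. The forecast of 2.20 Å for C3-C5 was 0.03 Å too short, which counts as a hit. The other contact comes out with an O1-C8 distance of 2.20 Å. The forecast of 2.38 Å for O1-C8 was 0.18 Å too long. For scale, the finished ring has a C3-C5 distance of 1.52 Å at the product end of the path and an O1-C8 distance of 1.37 Å.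

A note on terms: by bond order is meant the Wiberg bond order in the IAO basis, by charge the IAO charge, at B3LYP-D3(BJ)/def2-SVP. How far have the bonds come at the saddle point? The two forming bonds stand at a C3-C5 bond order of 0.35 at the transition state and an O1-C8 bond order of 0.27. The three others on the list show a C3-S9 bond order of 1.33, a C5-C8 bond order of 2.42 and an S9-O1 bond order of 1.15. C3-C5 has covered 34% of the way to its product bond order, and O1-C8 has covered 25% of the way to its product bond order. The two forming bonds have made 30% of their change in bond order on average. Now the look of the saddle point. The blind forecast that the transition state would be central does not hold: the saddle point is early. Along the path the bonds change in one stage.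

Next, the frontier orbitals. The sulfine side has the HOMO of partner A at -6.6 eV at B3LYP-D3(BJ)/def2-SVP and the LUMO of partner A at -1.9 eV at B3LYP-D3(BJ)/def2-SVP. On the alkyne side sit the HOMO of partner B at -6.8 eV at B3LYP-D3(BJ)/def2-SVP and the LUMO of partner B at 1.2 eV at B3LYP-D3(BJ)/def2-SVP. Pairing them across the two molecules, the gap from the HOMO of partner A to the LUMO of partner B at B3LYP-D3(BJ)/def2-SVP, 7.9 eV, is larger than the gap from the HOMO of partner B to the LUMO of partner A at B3LYP-D3(BJ)/def2-SVP, 4.8 eV.

Then charge. Partner A has taken up 0.07 e of charge at the transition state, and partner B has given up 0.07 e of charge at the transition state. At the carbon end of partner A, the path runs from -0.39 e on C3 at the reactant end of the path to -0.27 e on C3 at the transition state. At the methyl-bearing alkyne carbon, the path runs from -0.05 e on C8 at the reactant end of the path to 0.04 e on C8 at the transition state.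

That leaves the energies. What follows is electronic energy at ωB97M-V/def2-TZVP on geometries from B3LYP-D3(BJ)/def2-SVP in the gas phase wherever nothing else is named, with each barrier counted from the separated molecules. For the step as a whole, the calculation gives a reaction energy in electronic energy between the separate, relaxed molecules of the two sides at ωB97M-V/def2-TZVP//B3LYP-D3(BJ)/def2-SVP in the gas phase that comes to -51.5 kcal/mol. Each partner has to be brought into its saddle-point shape, and the electronic distortion energy of partner A at B3LYP-D3(BJ)/def2-SVP in the gas phase, 12.4 kcal/mol, and that of partner B, 12.9 kcal/mol, are about the same. The 12.4 kcal/mol of electronic energy to distort partner A, the 12.9 kcal/mol of electronic energy to distort partner B and the electronic interaction energy of -13.4 kcal/mol between them add up to the barrier of 11.9 kcal/mol in electronic energy above the separated molecules at B3LYP-D3(BJ)/def2-SVP in the gas phase. The climb to keep in mind from this note is a barrier of 22.3 kcal/mol in electronic energy above the separated molecules at ωB97M-V/def2-TZVP//B3LYP-D3(BJ)/def2-SVP in the gas phase. The blind forecast of 25.0 kcal/mol for the barrier in electronic energy above the separated molecules at ωB97M-V/def2-TZVP//B3LYP-D3(BJ)/def2-SVP in the gas phase was 2.7 kcal/mol too high.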